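Begin with the rings: compound P, `c1(C(Nc2n[c:5]([c:6](-[c:9]3[c:3](c(Cl)cc([cH:2]3)Cl)[Cl:8])[n:7]c2)[NH2:1])=O)conc1C`, joins a benzene ring carrying chlorines to a pyrazine ring through the single bond C9-C6, and compound Q, `Cl[c:12]1ccc[cH:15][c:10]1-[c:11]1[n:13]nc([n:16]1[NH2:14])CS(=O)(=O)Cc1ccccc1`, joins a benzene ring carrying one chlorine to a triazole ring through the single bond C11-C10. You asked me one thing: which of the pair is harder to swing about that bond? Each shows a biaryl-type turn through the plane. The layout around the bond is shared, with a benzene ring dressed unevenly on its two flanks facing a partner ring dressed unevenly on its own two flanks. What differs is the partner: it is six-membered in compound P and five-membered in compound Q, and its amino group hangs from a carbon in the first and from a nitrogen in the second. OrbMol v2 (a neural network potential) supplied both energies and geometries. Take compound P first and name the neighbours. Next to the axis of compound P, C5 bears an amino group, N7 is bare, C3 bears a chlorine and C2 bears a hydrogen. Which of them meet as the rings sweep past each other? In the flat form of compound P C3 lines up with N7, and C2 with C5. Now follow the sweep itself. The twist of one ring against the other of compound P is about 70° in the first minimum, 10° in the transition structure and about 70° in the second minimum. Each edge of the turn has a contact to read. Where C3 of compound P passes N7, the nearest approach is Cl8···N7 at 2.79 Å. On the edge where C2 of compound P faces C5, the closest contact at the transition state is H2···H1 at 1.79 Å. C9-C6 of compound P moves from 1.49 Å through 1.50 Å in the transition structure to 1.49 Å. Energy comes next. The measure is gas-phase electronic energy, from the starting form. The turn costs a barrier of 14.2 kcal/mol for compound P. One starting conformer of each molecule was followed. The end of compound P lies at 0.5 kcal/mol against the start, which counts as level. The potential aims to copy ωB97M-V with def2-TZVPD. Now read compound Q the same way, starting from its neighbours. Next to the axis of compound Q, C12 bears a chlorine, C15 bears a hydrogen, N16 bears an amino group and N13 is bare. Again, who meets whom? At the transition state N16 of compound Q faces C15 and N13 faces C12. The twist of one ring against the other of compound Q goes from about 55° in the first minimum to 2° in the transition state and to about 40° in the second minimum. Where N16 of compound Q passes C15, the nearest approach is N14···H15 at 2.15 Å. The climb here comes to a barrier of 4.4 kcal/mol for compound Q. Counted from the start, the final form of compound Q is 2.4 kcal/mol higher. One way over the top was located in each molecule, and more may exist. Now your question gets its answer. Compound P has the higher barrier, 9.8 kcal/mol above that of compound Q. Keep one caution beside that figure. These molecules differ in more than the groups beside the axis.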